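`[Pd:1]([C@H:2](C(OC)=O)[CH2:4]c1cnc(cc1)-n1c2nc(cc(C(O)=O)c2c(n1)C(C)C)CC)(<-[C:6]1N(C=CN1c1c(C)cccc1C)c1c(C)cccc1C)[Br:5]`

Our organic partner is an alkyl chain held on palladium through C2, the carbon that carries the methyl ester. Its neighbour C4 carries a pyridine ring, and that ring leads on to a fused pyrazolopyridine with an acid, an ethyl and an isopropyl group. Here is the step: `[Pd:1]([C@H:2](C(OC)=O)[CH2:4]c1cnc(cc1)-n1c2nc(cc(C(O)=O)c2c(n1)C(C)C)CC)(<-[C:6]1N(C=CN1c1c(C)cccc1C)c1c(C)cccc1C)[Br:5]>>[PdH:1]<-1(<-[CH:4](=[CH:2]1C(=O)OC)c1cnc(cc1)-n1nc(C(C)C)c2c(cc(nc12)CC)C(=O)O)(<-[C:6]1N(C=CN1c1c(C)cccc1C)c1c(cccc1C)C)[Br:5]`. What happens here is the loss of a beta hydrogen from a palladium alkyl to the metal. Keep your eye on the chain, where C4 starts with a pair of hydrogens and only one of them, H4, is on the move. The source of both energies and geometries is a neural network potential, OrbMol v2. Now read what sits on the metal. The ligands of Pd1 at the start include a dixylyl imidazolylidene carbene and bromide. Then read which atoms move. By the drawing, Pd1-H4 forms, and C4-H4 breaks; C4 joins Pd1 as part of the bound alkene. The acid end of the partner keeps its bonds as drawn at both ends of the step.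

The drawing leaves some things open. Does the hydrogen touch the metal before it moves? The drawing omits it, but at the start H4 and C4 are already held by Pd1, an agostic contact. Which groups face each other across the metal? At the start C2 stands across Pd1 from C6, at the end the former H4 from Br5; forms with the ligands rearranged were left out. How do the ester and the ring lie on the alkene? The bound alkene ends with its two groups on opposite sides of the double bond.

Take the shape in order, starting with the travelling hydrogen. Before the step C4-H4 is 1.23 Å, at the saddle point 1.66 Å, while at the transition state Pd1-H4 is 1.56 Å, after the step 1.54 Å. At the saddle point the angle C4-H4-Pd1 is 87°, after the step 66°. Next come the carbons of the chain. Pd1-C4 is 2.27 Å before the step and 2.22 Å at the transition state. Before the step Pd1-C2 is 2.04 Å, at the transition state 2.13 Å, after the step 2.24 Å. Before the step C2-C4 is 1.48 Å, at the saddle point 1.41 Å, after the step 1.37 Å. The other ligands also take part. Pd1-Br5 passes from 2.44 Å through 2.49 Å at the saddle point to 2.54 Å, and Pd1-C6 measures 2.03 Å at the saddle point, against 2.06 Å before the step and 1.99 Å after the step.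

OrbMol v2 imitates ωB97M-V/def2-TZVPD, and a small network trained at this level on similar steps corrected the electronic energies. Now for the energies. Barriers start from the starting minimum, in gas-phase electronic energy, unless noted. The hydrogen has to cross a 1.9 kcal/mol barrier in electronic energy. The path was followed from one initial conformer. The step ends 3.4 kcal/mol below its start in electronic energy. In one direction, forward or back, the barrier is near the error of the method. Zero-point energy is missing from the electronic energies, and a hydrogen moves in this step. The thermal terms come from the uncorrected potential. Those terms give 1.3 kcal/mol as the free energy of activation at 298 K and one atmosphere (Grimme's treatment of low modes), and in free energy at 298 K the end lies at -2.8 kcal/mol against the start.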